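`FC(F)(F)[C:2](=[CH2:4])[CH2:8][O:1][C:7]#[N:5]>>FC(F)(F)[C:2]([CH2:4][N:5]=[C:7]=[O:1])=[CH2:8]`

`C[Si](C)(C)[C:2](=[CH2:4])[CH2:8][O:1][C:7]#[N:5]>>C[Si](C)(C)[C:2]([CH2:4][N:5]=[C:7]=[O:1])=[CH2:8]`

The two reactions drawn here belong to one class: read from left to right, each is a [3,3]-sigmatropic rearrangement of an allylic cyanate or thiocyanate to an isocyanate or isothiocyanate.

The single change between the two structures is the group on C2: the trifluoromethyl member carries a trifluoromethyl group at that carbon, and the trimethylsilyl member carries a trimethylsilyl group. The rest of the two molecules is identical. Each reactant is an allylic cyanate. C2 is the central carbon of a three-carbon allyl unit, doubly bonded to the methylene end C4 and singly bonded to the methylene carbon C8; C8 holds O1, and O1 holds the cyano carbon C7, which is triply bonded to N5. In both reactions N5-C4 forms and O1-C8 breaks, and the reacting atoms O1, C7, N5, C4, C2 and C8 form a ring of six atoms at the transition state. In the same step C8-C2 rises to a double bond, C2-C4 drops to a single bond, C7-O1 rises to a double bond and N5-C7 drops to a double bond. The changed group stands on C2, next to both C4, which gains a bond, and C8, which loses one. Each product is an allylic isocyanate: C4 carries N5, the chain N5, C7, O1 is joined by two double bonds, and C8 is now the methylene end of the double bond to C2.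

The numbers compared are barriers at B3LYP-D3(BJ)/def2-SVP in the gas phase; a gap is called only where it is larger than 1.0 kcal/mol; for either member a barrier is the height above the reactant at its lowest located minimum; no structure is optimised anew for the other kind of energy: geometries and harmonic frequencies are those of B3LYP-D3(BJ)/def2-SVP; 298.15 K and 1 atm, ideal gas, are the conditions of the free energies.

In electronic energy the calculation gives 16.2 kcal/mol for the trifluoromethyl member and 15.2 kcal/mol for the trimethylsilyl member; at 1.0 kcal/mol apart the two are too close to call.

For the trifluoromethyl member the barrier in free energy is 16.5 kcal/mol, for the trimethylsilyl member it is 15.0 kcal/mol; the gap is 1.5 kcal/mol, and the lower barrier is the trimethylsilyl member's.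

The trifluoromethyl member's barrier moves by +0.3 kcal/mol from electronic energy to free energy, the trimethylsilyl member's by -0.2 kcal/mol; taken as the trimethylsilyl member's barrier less the trifluoromethyl member's, the gap is -1.0 kcal/mol in electronic energy and -1.5 kcal/mol in free energy, a move of 0.5 kcal/mol.

Taking the counted pairs of the class together, 206 pairs of 148 reactions, the median size of a barrier's move is 0.6 kcal/mol, that of a gap's move 0.4 kcal/mol; 1.1 kcal/mol or less is the move of eight gaps in ten; of the 141 pairs whose gap is called in electronic energy, the order in free energy is the same in 125, the reverse in none and too close to call in 16; the count takes in this pair too.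

Should a further pair of this class come up, take the gap in electronic energy as the estimate of the gap in free energy, usually to within 1.1 kcal/mol; the barriers themselves move somewhat further: 0.6 kcal/mol in the median against 0.4 kcal/mol, less than twice as far; these numbers leave aside how near the harmonic treatment comes to the truth.

This pair's own move of the gap, 0.5 kcal/mol, lies within the 1.1 kcal/mol that covers eight cases of ten; too close to call in electronic energy, the pair's order is called in free energy: the trimethylsilyl member has the lower barrier.

How often such an estimate holds was counted on some computed cases of the class; for further cases it may hold less often.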